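`CC[C:9]#[N+:3][CH2-:1].C[C:4]#[C:5]C(F)(F)F`

One swap only: the group on C5. The trifluoromethyl member runs as `CC[C:9]#[N+:3][CH2-:1].C[C:4]#[C:5]C(F)(F)F>>CC[C:9]1=[N:3][CH2:1][C:5](C(F)(F)F)=[C:4]1C`, the methoxy member as `CC[C:9]#[N+:3][CH2-:1].CO[C:5]#[C:4]C>>CC[C:9]1=[N:3][CH2:1][C:5](OC)=[C:4]1C`.

Reading the partners: `CC[C:9]#[N+:3][CH2-:1]` is common to both reactions. In it, C1 is a methylene end with a formal negative charge, bonded to N3, which carries the formal positive charge and is triple-bonded to C9. C9 also carries an ethyl group. The other partner is `C[C:4]#[C:5]C(F)(F)F` in one member and `CO[C:5]#[C:4]C` in the other. C4 carries a methyl group in each. C5 carries the trifluoromethyl group through its carbon, or the methoxy group through its oxygen.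

Two bonds form: C9-C4 and C1-C5. C4-C5 and N3-C9 are each drawn triple in the partners and double in the product, `CC[C:9]1=[N:3][CH2:1][C:5](C(F)(F)F)=[C:4]1C` for the first member and `CC[C:9]1=[N:3][CH2:1][C:5](OC)=[C:4]1C` for the second. A ring closes through C1, N3, C9, C4 and C5, and the formal charges are gone from the drawing.

Where the change sits matters for my notes: C5 is itself a reacting atom. The group stands directly on a carbon that gains a bond, C1-C5, and one atom away from C4, the carbon that gains C9-C4.

Open questions. What does the swap do to the barrier? How far has C1-C5, the bond on the changed carbon, come at each transition state, and how far C9-C4? How evenly do the two change? Where does each path end?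

Barrier now. The level is ωB97M-V/def2-TZVP//B3LYP-D3(BJ)/def2-SVP in the gas phase, the energies are given in electronic energy and a barrier is counted from the complex of the two partners, unless something else is named. For the swap itself, going from the trifluoromethyl member to the methoxy member raises the barrier in electronic energy above the complex of the two partners at ωB97M-V/def2-TZVP//B3LYP-D3(BJ)/def2-SVP in the gas phase by 5.8 kcal/mol, from 7.7 kcal/mol to 13.5 kcal/mol.

On to the two transition states, taking C1-C5 and then C9-C4. For progress along each bond, the bond orders are of Wiberg's kind, in the IAO basis, at B3LYP-D3(BJ)/def2-SVP. The two members are about the same in the mean share of their change in bond order that the two forming bonds have made, the share of its change in bond order that C9-C4 has made and the share of its change in bond order that C1-C5 has made, all at the transition state. Within the trifluoromethyl member, at the transition state of the trifluoromethyl member, C9-C4 and C1-C5 are about equally far along.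

How evenly do the two bonds change in each member? The synchronicity at the transition state of the trifluoromethyl member, 0.96, is larger than that at the transition state of the methoxy member, 0.88. As for the position along the path, the transition state is early in both members.

And where does each path end? The reaction energy in electronic energy between the minima at the two ends of the path at ωB97M-V/def2-TZVP//B3LYP-D3(BJ)/def2-SVP in the gas phase for the trifluoromethyl member, -95.9 kcal/mol, is higher than that for the methoxy member, -100.2 kcal/mol.

Now the barriers again, at the level of the geometries. The trifluoromethyl member has a barrier of 6.5 kcal/mol in electronic energy above the complex of the two partners at B3LYP-D3(BJ)/def2-SVP in the gas phase for the trifluoromethyl member. The methoxy member has a barrier of 12.8 kcal/mol in electronic energy above the complex of the two partners at B3LYP-D3(BJ)/def2-SVP in the gas phase for the methoxy member.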